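In `CCC[C@@H:7]([CH3:4])[Se@@:8](C)=[O:5]>>CCC[CH:7]=[CH2:4].C[Se:8][OH:5]` two bonds have to break and one has to form: H4-C4 and C7-Se8 break, H4-O5 forms, and C4-C7 rises to a double bond. The reactant `CCC[C@@H:7]([CH3:4])[Se@@:8](C)=[O:5]` is a single molecule, a selenoxide: Se8 carries a methyl group, a double bond to O5 and the secondary carbon C7. C7 in turn carries a hydrogen, a propyl chain and C4, the methyl carbon that holds H4. Nothing else is drawn on the left of the arrow, so the atom that takes up H4 has to lie in the same molecule, and the drawing names it as O5. Walking along the bonds from H4 gives C4, then C7, then Se8, then O5, so the hydrogen leaves one end of this chain and arrives at the other. Both carbons next to C7 bear hydrogens, C4 at the methyl end and the methylene carbon of the propyl chain; the step as drawn takes H4 from C4. The new double bond therefore lies at the chain end, and the hydrocarbon product is the terminal alkene `[CH2:4]=[CH:7]CCC`, in which C7 keeps its propyl chain and C4 keeps two of its three hydrogens. The other product, the selenenic acid `C[Se:8][OH:5]`, holds the rest: the methyl group stays on Se8, Se8 stays joined to O5, and O5 now carries the former H4. O5 is drawn with a double bond to Se8 on the left of the arrow and a single bond on the right. C7 and Se8 are both drawn as stereocentres in the reactant, and neither is one in the products. What remains to be asked is how high the saddle point of this step lies.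

No structure was relaxed in a solvent: each number there rests on single points at the gas-phase geometries and is set against the gas phase; energies are electronic, at B3LYP-D3(BJ)/def2-SVP, the barrier counted from the minimum at the reactant end of the path; 0.5 kcal/mol or less counts as about the same. The calculation gives the step a barrier of 18.1 kcal/mol in the gas phase. Acetonitrile raises the barrier by 2.6 kcal/mol in the conductor-like model and raises it by 2.1 kcal/mol in SMD. Toluene raises the barrier by 1.3 kcal/mol in the conductor-like model and raises it by 0.8 kcal/mol in SMD. Of the two solvents in the conductor-like model, acetonitrile gives the higher barrier, by 1.3 kcal/mol. Charges are IAO charges. The named atoms are H4 on the methyl carbon C4, the methine carbon C7, the selenium Se8 and its oxygen O5, and at them H4-O5 forms, H4-C4 and C7-Se8 break, and C4-C7 rises to a double bond. Signs aside, the named atoms bear 0.54 e less charge at the transition state than at the reactant end of the path. Take 100 steps computed alike whose named atoms bear over 0.10 e less charge, signs aside, at the transition state: acetonitrile in the conductor-like model lowers the barrier in 31 of them, leaves it about the same in 38 and raises it in 31; this step is among the 31 with the higher barrier; in SMD acetonitrile raises this step's barrier. On the same geometries the more reliable ωB97M-V/def2-TZVP gives this step a gas-phase barrier of 25.2 kcal/mol.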